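In the rearrangement `O[C:7](C[CH:1]([NH2:2])[CH3:4])=[O:9]>>[H]/[N:2]=[CH:1]/C[C:7](O)([OH:9])[CH3:4]`, four bonds are redrawn within one molecule. C7-C4 forms and O9-H2 forms, while C4-C1 breaks and N2-H2 breaks. Read off the drawings, the reactant `[CH3:4][CH:1]([NH2:2])C[C:7](=[O:9])O` carries an amino group and a methyl group on C1, and a carboxylic acid group two carbons away. In the product `[H]/[N:2]=[CH:1]/C[C:7]([CH3:4])(O)[OH:9]` the methyl carbon C4 stands on C7, the former H2 stands on O9, C1-N2 rises to a double bond, and C7-O9 drops to a single bond. The reacting atoms form a ring of six atoms at the transition state. Which other reactions change the same bonds, and how high do their barriers lie?

What makes these reactions one class: C7-C4 and O9-H2 form, C4-C1 and N2-H2 break, and C1-N2 and C7-O9 change their bond order; one reactant molecule; the RGD1 data set, computed anew at B3LYP-D3(BJ)/def2-SVP. Nothing else is shared by rule. The numbers of the class are counted over 47 of the reactions of this class from the RGD1 data set that we have computed anew, each with a path of our own that joins its two ends.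

A word on conventions is needed at this point: the level is ωB97M-V/def2-TZVP//B3LYP-D3(BJ)/def2-SVP in the gas phase and the energies are given in electronic energy, unless something else is named; a barrier is counted from the minimum at the reactant end of the path. Over that set the calculations give a median barrier of the class of 69.4 kcal/mol in electronic energy above the minimum at the reactant end of the path. Toward the upper end of the distribution stands a 90th-percentile barrier of the class of 89.9 kcal/mol. The energy change between the ends of the paths is described by a median reaction energy of the class of 20.3 kcal/mol in electronic energy.

What does such a card say about the present case when this case is withheld from it? In the event, the class card's estimate of 69.3 kcal/mol for the barrier in electronic energy above the minimum at the reactant end of the path at ωB97M-V/def2-TZVP//B3LYP-D3(BJ)/def2-SVP in the gas phase, made without this reaction, came out 13.9 kcal/mol too low. How reliable is the procedure across the set itself? Its record is a mean absolute error of 12.1 kcal/mol for the card's own estimate of the barrier in electronic energy (the median of the other members), each member left out in turn. As a count of close hits, for 13% of the members the left-out estimate lies within two kcal/mol of the calculated barrier.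

The reaction's own path can now be set beside these figures. The saddle point located for it corresponds to a barrier of 83.2 kcal/mol in electronic energy above the minimum at the reactant end of the path at ωB97M-V/def2-TZVP//B3LYP-D3(BJ)/def2-SVP in the gas phase. Between reactant and product the optimised structures yield a reaction energy of 20.7 kcal/mol in electronic energy between the minima at the two ends of the path at ωB97M-V/def2-TZVP//B3LYP-D3(BJ)/def2-SVP in the gas phase.

There remain the lengths. Where does the migrating carbon C4 stand between C1 and C7, and where does H2 stand between N2 and O9? For the set, the calculations give a median C7-C4 length of 1.97 Å at the transition states of the class and a 90th-percentile N2-H2 length of 1.46 Å. This reaction's own saddle point has C7-C4 at 2.05 Å and O9-H2 at 1.61 Å and C4-C1 at 2.44 Å and N2-H2 at 1.08 Å at the transition state. For the carbon-carbon bond that forms, the class card's estimate of 1.97 Å for C7-C4 at the transition state, made without this reaction, came out 0.08 Å too short. For the carbon-carbon bond that breaks, the class card's estimate of 2.38 Å for C4-C1 at the transition state, made without this reaction, came out 0.06 Å too short. On the side of the hydrogen transfer, the class card's estimate of 1.57 Å for O9-H2 at the transition state, made without this reaction, came out 0.04 Å too short, and the class card's estimate of 1.08 Å for N2-H2 at the transition state, made without this reaction, came out exactly right.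

How far has each bond changed at this geometry? For this question, the bond orders are of Wiberg's kind, in the IAO basis, at B3LYP-D3(BJ)/def2-SVP. Between the two carbon-carbon bonds, at the transition state, C4-C1 is further along than C7-C4. Comparing the carbon migration with the hydrogen transfer, at the transition state, C7-C4 is further along than O9-H2, and C7-C4 is further along than N2-H2 at the transition state. Within the hydrogen transfer itself, N2-H2 and O9-H2 are about equally far along at the transition state. As to its place along the path, this is a central transition state.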